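`CC(C)(C)[c:7]1[n:11][n:9][cH:5][n:1][n:2]1.CO[C:4]#[CH:10]>>CO[C:4]1=[CH:10][C@:7]2(C(C)(C)C)[N:11]=[N:9][C@H:5]1[N:1]=[N:2]2`

`Br[c:7]1[n:11][n:9][cH:5][n:1][n:2]1.CO[C:4]#[CH:10]>>CO[C:4]1=[CH:10][C@:7]2(Br)[N:11]=[N:9][C@H:5]1[N:1]=[N:2]2`

As drawn, from left to right, either reaction is a Diels-Alder reaction of an azine with an alkyne.

Single change between the two drawings: the group on C7, a tert-butyl group in the tert-butyl member and a bromine atom in the bromo member. All the other atoms are shared, and these notes cover both reactions at once. The azine is a six-membered ring of four nitrogens and two carbons. Going round it, the ring atoms run C7, N11, N9, C5, N1, N2, and C5 carries a hydrogen. The alkyne is the same molecule in both reactions: a methoxy group on C4, a hydrogen on C10. Two bonds form, C7-C10 and C5-C4, and none is drawn as breaking. C7-N2, C7-N11, N1-C5 and N9-C5 each drop to a single bond. N2-N1 and N11-N9 each rise to a double bond, and C10-C4 goes from a triple to a double bond. The varied group stands directly on a reacting atom: C7 gains the new bond to C10 and keeps its group. The products are bicyclic, with C7 and C5 as bridgeheads linked through N11-N9, through N2-N1 and through C10-C4.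

The two barriers have the same kind of zero: the separated molecules; two barriers that lie 1.0 kcal/mol or less apart count as too close to call; both kinds of energy are computed on one set of geometries, optimised at B3LYP-D3(BJ)/def2-SVP, with the harmonic frequencies from there; every barrier below is computed at B3LYP-D3(BJ)/def2-SVP in the gas phase; 298.15 K and 1 atm, ideal gas, are the conditions of the free energies; two freely moving molecules have become one body at the saddle point, which trades translation and rotation for vibration, and the free energy counts this trade where the electronic energy does not.

In electronic energy, the tert-butyl member has a barrier of 13.1 kcal/mol and the bromo member one of 12.3 kcal/mol; with 0.8 kcal/mol between the two, the barriers are too close to call.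

For the tert-butyl member the barrier in free energy is 27.3 kcal/mol, for the bromo member it is 25.5 kcal/mol: the bromo member has the lower barrier, by 1.8 kcal/mol.

With the change of the kind of energy the tert-butyl member's barrier moves by +14.2 kcal/mol and the bromo member's by +13.2 kcal/mol; the bromo member's barrier less the tert-butyl member's makes a gap of -0.8 kcal/mol before the change and of -1.8 kcal/mol after, a move of 1.0 kcal/mol.

For the 150 pairs counted in this class, which 119 reactions make up, by size, the median move is 13.5 kcal/mol for a barrier and 1.1 kcal/mol for a gap, and eight gaps of ten move by 1.7 kcal/mol or less; 74 of the pairs have a gap that is called in electronic energy: in free energy the order is kept in 43 of these, turned round in 1 and too close to call in 30; this pair is one of those counted.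

If a further pair of this class is in question, carry the gap over from electronic energy to free energy unchanged and allow 1.7 kcal/mol, which covers eight cases of ten; against a gap's 1.1 kcal/mol, a barrier's own median move is 13.5 kcal/mol: twice as much or more; these numbers leave aside how near the harmonic treatment comes to the truth.

This pair's gap moves by 1.0 kcal/mol, within the allowance of 1.7 kcal/mol; too close to call in electronic energy, the pair's order is called in free energy: the bromo member has the lower barrier.

How often such an estimate holds was counted on some computed cases of the class; for further cases it may hold less often.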